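Which bonds are new and which are gone when the two molecules of this step join into one? In `Cl[C:7]([CH:1]=[C:9]=[O:4])=[O:8].C[C:5](c1ccccc1F)=[O:6]>>C[C@@:5]1(c2ccccc2F)[O:8][C:7](Cl)=[CH:1][C:9](=[O:4])[O:6]1`, chlorine stands on C7 of the left-hand molecule, a single hydrogen stands on the neighbouring C1, and the carbonyl carbon C5 of the right-hand molecule bears a methyl group and a phenyl ring with fluorine ortho to C5. As drawn, from left to right, this step is a [4+2] cycloaddition of an alpha-oxoketene with a carbonyl compound to a 1,3-dioxin-4-one. The left-hand molecule is an acid chloride and a ketene in one: C7 is double-bonded to O8, and C1 is double-bonded to C9, the central ketene carbon. The right-hand molecule is an aryl methyl ketone, with C5 double-bonded to O6. The product is a single neutral molecule with a six-membered ring. Two bonds form, O8-C5 and C9-O6, and each links one reactant to the other. No bond is gone outright. O8-C7 drops to a single bond, C1-C9 drops to a single bond, and C5-O6 drops to a single bond, while C7-C1 rises to a double bond. C5 is now a ketal carbon bonded to both ring oxygens, O8 and O6, and it is drawn as a stereocentre of one defined configuration. The chlorine now stands on a ring carbon of the new carbon-carbon double bond. C9 is a carbonyl carbon of the ring, with O4 outside the ring. The level is B3LYP-D3(BJ)/def2-SVP in the gas phase, for geometries and harmonic frequencies too; each reaction energy is the difference between the separate, relaxed molecules of the two sides: what the product side has, less what the reactant side has; throughout this class two molecules become one. A correction of +4.0 kcal/mol leads from this step's reaction energy of -16.3 kcal/mol in electronic energy to -12.3 kcal/mol with zero-point energy. The correction is a change in zero-point energy, the energy that every vibration keeps even at absolute zero: where two molecules join, part of their translation and rotation turns into new vibrations, which add to the product side's zero-point energy. Taking every class together, over 22,029 computed steps in which two molecules become one, none larger than 28 non-hydrogen atoms, the median of the corrections is +4.5 kcal/mol and four in five fall between +3.4 kcal/mol and +5.6 kcal/mol; without a class to go by, the estimate is the electronic reaction energy plus 4.5 kcal/mol, give or take 1.1 kcal/mol. That count is mostly of cycloadditions, though, and a whole class of any kind can lie outside its margin. Within the class, over 473 counted steps, the correction has its median at +5.1 kcal/mol; +4.4 kcal/mol to +6.4 kcal/mol holds four of five; this step's own correction lies under that range. With the class known, add 5.1 kcal/mol to a further step's electronic reaction energy to get the one with zero-point energy, with a margin of 1.3 kcal/mol, as far as that range reaches from the median; neither margin says how accurate a reaction energy is at this level: each measures the spread of the correction. Worked on this step, the rule by the count of molecules gives -11.8 kcal/mol; computed: -12.3 kcal/mol; 0.5 kcal/mol apart, inside the count's margin of 1.1 kcal/mol. With the class known, -16.3 kcal/mol plus 5.1 kcal/mol comes to -11.2 kcal/mol, which leaves 1.1 kcal/mol to the computed -12.3 kcal/mol, inside the class's margin of 1.3 kcal/mol; on this step the rule by the count of molecules is the closer of the two; since the class's margin is the longer side of the class's range, a step beyond the end nearer the median can still lie inside that margin.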